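We write `c1ccc([N+:2](=[CH2:7])[O-:1])cc1.C[C:5]#[C:4]c1ccco1>>C[C:5]1=[C:4](c2ccco2)[O:1][N:2](c2ccccc2)[CH2:7]1` across the board, and the forecaster reasoned straight away that the substituents on the triple bond would decide matters. The step drawn here, read from left to right, is a 1,3-dipolar cycloaddition of a nitrone to an alkyne. Partner A is `[CH2:7]=[N+:2]([O-:1])c1ccccc1`, which bears O1, N2 and C7, and partner B is `C[C:5]#[C:4]c1ccco1`, which bears C4 and C5.

Let us read the drawing slowly before going on. In partner A, N2 carries a formal positive charge and the phenyl ring, O1 carries a formal negative charge, and C7 is a methylene end. In partner B, C4 and C5 are the two ends of the triple bond: C5 bears a methyl group and C4 bears the furan ring. Two bonds form, C7-C5 and O1-C4, and a ring of five atoms closes. C7-N2 drops to a single bond, and C5-C4 ends as a double bond. The furan and phenyl rings come through unchanged as drawn.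

Now we follow the forecaster's thread. The forecaster reasoned that the methyl and furan groups would both donate electron density. It concluded that partner B would be the electron-rich partner and that partner A would be the electron-poor one. From there it expected C5 to attack C7. The forecaster argued that C4 would be left behind because the furan ring should best support developing positive character there. It also reasoned that oxygen would be the less polarisable end of the dipole. The forecaster expected C7-C5 to be the shorter forming bond at the saddle point, and it expected O1-C4 to be noticeably longer.

For the climb, the forecaster pictured a cyclic transition state assembled from two partners. It reasoned that lost translational and rotational freedom would cost free energy, and it expected further costs from bending the linear alkyne and twisting the furan ring into conjugation. The forecaster judged that both new bonds would still be long at the saddle point, and it concluded that the transition state would sit centrally on the path.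

Now we turn to the calculation, and we take the carbon end of the new ring to begin with. The optimised saddle point has C7-C5 measuring 2.15 Å at the transition state. The forecast of 2.15 Å for C7-C5 was exactly right, which counts as a hit.

What about the oxygen end? Here the calculation places O1-C4 measuring 2.33 Å. The forecast of 2.40 Å for O1-C4 was 0.07 Å too long, which counts as a hit.

For scale, we write the finished ring beside these distances. The product has C7-C5 measuring 1.51 Å at the product end of the path and O1-C4 measuring 1.38 Å.

How far have the bonds come at the saddle point? The bond orders are of Wiberg's kind, in the IAO basis and the charges are IAO charges, at B3LYP-D3(BJ)/def2-SVP. The two new contacts show a C7-C5 bond order of 0.35 at the transition state and an O1-C4 bond order of 0.21. Among the bonds already present in the partners, the computed structure has a C7-N2 bond order of 1.36, a C5-C4 bond order of 2.38 and an N2-O1 bond order of 1.25. C7-C5 has covered 35% of the way to its product bond order, and O1-C4 has covered 20% of the way to its product bond order. The two forming bonds have made 28% of their change in bond order on average. Along the path the bonds change in one stage, and along the path O1-C4 lags behind C7-C5. The blind forecast that the transition state would be central does not hold: this is an early transition state.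

That leaves the energies on the right of the board. The setting, unless another is named: free energy (harmonic, 1 atm), ωB97M-V/def2-TZVP//B3LYP-D3(BJ)/def2-SVP, the gas phase, with a barrier measured from the complex of the two partners. The path as a whole carries a reaction energy of -39.4 kcal/mol between the minima at the two ends of the path, in free energy (harmonic, 1 atm) at ωB97M-V/def2-TZVP//B3LYP-D3(BJ)/def2-SVP in the gas phase.

We also note the frontier orbitals. Partner A has the HOMO of partner A at -6.2 eV at B3LYP-D3(BJ)/def2-SVP and the LUMO of partner A at -1.6 eV at B3LYP-D3(BJ)/def2-SVP. Partner B has the HOMO of partner B at -5.9 eV at B3LYP-D3(BJ)/def2-SVP and the LUMO of partner B at -0.6 eV at B3LYP-D3(BJ)/def2-SVP. Crossing between the two, the gap from the HOMO of partner A to the LUMO of partner B at B3LYP-D3(BJ)/def2-SVP, 5.6 eV, is larger than the gap from the HOMO of partner B to the LUMO of partner A at B3LYP-D3(BJ)/def2-SVP, 4.3 eV.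

Finally we come to the climb from the complex. For this step the calculation arrives at a barrier that comes to 20.5 kcal/mol above the complex of the two partners, in free energy (harmonic, 1 atm) at ωB97M-V/def2-TZVP//B3LYP-D3(BJ)/def2-SVP in the gas phase. The blind forecast of 24.0 kcal/mol for the barrier in free energy (harmonic, 1 atm) above the complex of the two partners at ωB97M-V/def2-TZVP//B3LYP-D3(BJ)/def2-SVP in the gas phase was 3.5 kcal/mol too high.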